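`[H]/N=[C:8](/[NH:5]C)[N:6](C)[C:3]#N`

A methyl group sits on N5 and another on N6, and N6 also carries the cyano group through C3, in the step `[H]/N=[C:8](/[NH:5]C)[N:6](C)[C:3]#N>>C[N:6]=[C:8]=N.C[NH:5][C:3]#N`. This step is classed by the bonds that change in it: a carbon-nitrogen bond forms, two carbon-nitrogen bonds break and a carbon-nitrogen single bond becomes a double bond; the other members are steps that start from one molecule, taken from a public data set and computed anew, that share this pattern. The class takes in which changing bonds share an atom and leaves out all else in a structure; in size the members go up to 10 non-hydrogen atoms. The reactant is a cyanoguanidine in which C8 is bonded to three nitrogens: N5, N6 and an imine nitrogen bearing one hydrogen. N5 also bears one hydrogen, and N6 bears none. C3 has a triple bond to its terminal nitrogen. As drawn, N5 and C3 are the ends of the chain N5, C8, N6, C3, and they share no bond. The cyano carbon C3 passes from N6 to N5: N5-C3 forms and N6-C3 breaks. N5-C8 breaks as well, which parts the molecule in two, and N6-C8 rises to a double bond. At the saddle point N5, C3, N6 and C8 form a ring of four atoms. One product is the carbodiimide `C[N:6]=[C:8]=N`, where C8 now bears double bonds to N6 and to the imine nitrogen and no bond to N5. The other is the cyanamide `C[NH:5][C:3]#N`, where N5 now bears the cyano group in place of its bond to C8. On geometries from B3LYP-D3(BJ)/def2-SVP throughout: electronic energies in the gas phase, with barriers from the minimum at the reactant end of the path. This step's barrier reads 55.7 kcal/mol at M06-2X/def2-TZVP and 54.7 kcal/mol at ωB97M-V/def2-TZVP, a move by -1.0 kcal/mol. For that change the class's median is -1.2 kcal/mol over 162 steps computed alike; eight of ten lie between -1.9 kcal/mol and -0.5 kcal/mol; this step lies inside that span. For a next step of this class computed alike, add the class's median to its barrier at M06-2X/def2-TZVP and allow 0.7 kcal/mol either way for the barrier at ωB97M-V/def2-TZVP: eight of ten or more of the counted steps lay inside. Taken as it is, this step's barrier at M06-2X/def2-TZVP misses the one at ωB97M-V/def2-TZVP by 1.0 kcal/mol; adding the median gives 54.5 kcal/mol and leaves 0.2 kcal/mol: within the allowance. The 162 steps counted include this step.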